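Seeing `Cc1cc(C)[c:2]([O-:3])c(-n2c(N)nc3ccccc32)c1.[CH3:1][Br:9]>>Cc1cc(C)[c:2]([O:3][CH3:1])c(-n2c(N)nc3ccccc32)c1.[Br-:9]`, the forecaster pictured O3 attacking C1 from the side opposite Br9. In kind, the step is an SN2 attack on an alkyl halide by an aryloxide.

What can be read off the drawing? O3 sits on the ring carbon C2 and carries the formal negative charge. The two ring positions next to C2 bear a methyl group and a nitrogen of a fused ring unit with an amino group on it. C1 is a methyl carbon bonded to Br9. O3-C1 forms and C1-Br9 breaks.

What would a reader of these structures have to weigh? The forecaster reasoned that an open methyl carbon and a good leaving group would demand little. It argued that negative charge spread into the ring would make O3 a weaker nucleophile than a localized alkoxide. The forecaster thought the twisted benzimidazolyl ring would withdraw inductively and weaken O3 slightly. It also thought the amino group might reach toward O3 and steady its charge in the reactants, and it reasoned that part of this help would be lost at the transition state. The forecaster concluded that the barrier should lie above that of small alkoxides. It reasoned that a strong carbon-oxygen bond would form and that bromide would be a stable anion. The forecaster expected a stretched C1-Br9 at the transition state, with O3-C1 well longer than in the product.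

Before any energy can be trusted, its terms must be known: gas-phase free energy (298 K, 1 atm, low modes after Grimme) is meant, and barriers count from the complex of the two partners, unless said otherwise. Geometries and energies come from OrbMol v2, a neural network potential.

So how high is the barrier? The calculation arrives at a barrier that comes to 19.7 kcal/mol. The blind forecast of 14.0 kcal/mol for the barrier lies 5.7 kcal/mol under the calculated value. Only one starting conformer was followed.

What does the saddle point look like? Its geometry has an angle O3-C1-Br9 of 178° at the transition state. How far have the bonds changed there? One definition has to come in here: bond orders (Wiberg) and charges are from GFN2-xTB. The transition state carries a bond order of 0.36 for O3-C1 at the transition state and a bond order of 0.54 for C1-Br9. The ring bond to the attacking oxygen needs checking too, and the same structure has a bond order of 1.26 for C2-O3.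

That leaves the distances, and the breaking bond comes up for inspection here. The reactant side has a C1-Br9 distance of 1.96 Å at the reactant end of the path, and the saddle point has a C1-Br9 distance of 2.39 Å at the transition state. The forecast of 2.32 Å for C1-Br9 is 0.07 Å shorter than the calculated value.

What of the forming bond? The product has an O3-C1 distance of 1.44 Å at the product end of the path. The optimised saddle point has an O3-C1 distance of 2.00 Å at the transition state. The forecast of 2.05 Å for O3-C1 is 0.05 Å longer than the calculated value. The potential was trained to reproduce ωB97M-V/def2-TZVPD.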